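In `C[SiH:1](C)[CH2:3][C:9](C1OCCO1)=[O:2]>>C[SiH:1](C)[O:2][C:9](C1OCCO1)=[CH2:3]`, which bonds have to be made and which have to be broken?

Si1-O2 has to be made, and Si1-C3 has to be broken. The step drawn here, read from left to right, is a 1,3-shift of a silyl group from carbon to oxygen. Take the left side of the arrow. The reactant is a ketone: C9 carries a double bond to O2 and has two carbon neighbours. One of these is C3, a methylene carbon with two hydrogens, and C3 is also bonded to Si1. Si1 is the silicon of a dimethylsilyl group, bearing two methyl groups and one hydrogen of its own. The other neighbour of C9 is a ring carbon. That ring is five-membered, with two oxygens and three carbons, and the carbon bonded to the ketone stands between the two oxygens and bears one hydrogen.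

On the right side of the arrow stands a silyl enol ether. Si1 passes from C3 to O2, and O2 now bridges Si1 and C9. C3-C9 rises to a double bond, and C9-O2 drops to a single bond. C3 is now a terminal methylene carbon, bonded to C9 alone among the heavy atoms.

The energies are electronic, in the gas phase; each reaction energy is taken between the reactant and the product, each at its lowest located minimum; one set of geometries, optimised at B3LYP-D3(BJ)/def2-SVP, serves both levels. This step's reaction energy is -7.7 kcal/mol at B3LYP-D3(BJ)/def2-SVP and -9.6 kcal/mol at ωB97M-V/def2-TZVP: a shift of -1.9 kcal/mol. For this class (203 counted steps), the median shift is -1.8 kcal/mol and eight of ten fall between -2.6 kcal/mol and -0.4 kcal/mol; this step, one of those counted, lies inside that span. On a further step of the class, its reaction energy at B3LYP-D3(BJ)/def2-SVP less 1.8 kcal/mol stands for the one at ωB97M-V/def2-TZVP, usually to within 1.4 kcal/mol (how far the span above reaches from its median); what the margin covers is the shift's spread among the counted steps, not the error of either level. Worked on this step, -7.7 kcal/mol less 1.8 kcal/mol makes -9.5 kcal/mol; at ωB97M-V/def2-TZVP the calculation gives -9.6 kcal/mol, 0.1 kcal/mol away, inside the margin.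

How often such an estimate holds was counted on some computed cases of the class; for further cases it may hold less often.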